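A: Start with `c1ccc(-[c:4]2[cH:1][cH:13][c:11]([O:8][CH2:7][CH:12]=[CH2:2])[cH:3][cH:6]2)nc1`. The allyl group hangs on O8 through its methylene carbon C7, and C12 and C2 carry its double bond. O8 sits on the ring carbon C11. Next to C11 stands C13, which bears a hydrogen, and the pyridine ring stands on C4, across the ring from C11.

B: Then what has to happen to those atoms?

A: Read it from `c1ccc(-[c:4]2[cH:1][cH:13][c:11]([O:8][CH2:7][CH:12]=[CH2:2])[cH:3][cH:6]2)nc1>>c1ccc([C:4]2=[CH:1][C@@H:13]([CH2:2][CH:12]=[CH2:7])[C:11](=[O:8])[CH:3]=[CH:6]2)nc1`. C13-C2 forms and O8-C7 breaks. C11-O8 rises to a double bond, C7-C12 rises to a double bond, and C12-C2 drops to a single bond. The allyl group ends up on C13, and the carbon ring stays six-membered, with a ketone at C11.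

B: Is there a fork at all, if the bonds are the same?

A: By name, yes. Both paths make and break those bonds through a transition state with a six-membered ring. One goes by a chair, the other by a boat: the six atoms lie roughly as in the chair form or the boat form of cyclohexane. The products are drawn as `[CH2:7]=[CH:12][CH2:2][C@@H:13]1[CH:1]=[C:4](c2ccccn2)[CH:6]=[CH:3][C:11]1=[O:8]` for the chair path and `[CH2:7]=[CH:12][CH2:2][C@H:13]1[CH:1]=[C:4](c2ccccn2)C=C[C:11]1=[O:8]` for the boat path. These are mirror images, and the configuration drawn at C13 is arbitrary: each path gives both enantiomers.

B: What would one have said from the structures alone?

A: The forecaster reasoned that a chair arrangement would keep the six atoms staggered. It argued that a boat would push C12 back over the ring into eclipsing contact. It reasoned that the rigid ring could not relax that away, and that a penalty would remain. The pyridyl group was thought to act on both transition states alike. The forecaster expected that the chair path would have the lower barrier, and that a clear gap would separate the two. The setting, unless another is named: electronic energy, ωB97M-V/def2-TZVP//B3LYP-D3(BJ)/def2-SVP, the gas phase, with a barrier measured from the reactant at its lowest located minimum. The blind forecast that the chair path would have the lower barrier holds: the barrier in electronic energy above the reactant at its lowest located minimum at ωB97M-V/def2-TZVP//B3LYP-D3(BJ)/def2-SVP in the gas phase on the chair path, 40.3 kcal/mol, is lower than that on the boat path, 44.9 kcal/mol.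

B: And the size of the gap?

A: The blind forecast of 3.0 kcal/mol for the gap by which the chair path would lie below the other, both barriers taken in electronic energy above the reactant at its lowest located minimum at ωB97M-V/def2-TZVP//B3LYP-D3(BJ)/def2-SVP in the gas phase, came out 1.6 kcal/mol too small, which counts as a hit.

B: What does the comparison of the two paths come to?

A: The chair path is favoured over the boat path, of the paths computed. In numbers, the barrier in electronic energy above the reactant at its lowest located minimum at ωB97M-V/def2-TZVP//B3LYP-D3(BJ)/def2-SVP in the gas phase of the chair path lies 4.6 kcal/mol below that of the boat path.

B: How far have the bonds come at the two saddle points?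

A: By bond order is meant the Wiberg bond order in the IAO basis, by charge the IAO charge, at B3LYP-D3(BJ)/def2-SVP. The transition state is central in both paths. At the chair transition state, C13-C2 is less advanced than O8-C7, and at the boat transition state, C13-C2 is less advanced than O8-C7.

B: Does anything in the bonds or charges set the two transition states apart?

A: The two paths are about the same in the share of its change in bond order that C13-C2 has made, the share of its change in bond order that O8-C7 has made, the charge on C13, the charge on O8, the charge on C7 and the charge on C2, all at the transition state.

B: And the two products?

A: The reaction energy in electronic energy between the reactant and the product, each at its lowest located minimum at ωB97M-V/def2-TZVP//B3LYP-D3(BJ)/def2-SVP in the gas phase on the boat path, 8.8 kcal/mol, and that on the chair path, 8.8 kcal/mol, are about the same.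

B: What do the barriers look like at the level of the geometries?

A: The barrier in electronic energy above the reactant at its lowest located minimum at B3LYP-D3(BJ)/def2-SVP in the gas phase on the chair path, 34.6 kcal/mol, is lower than that on the boat path, 37.9 kcal/mol.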